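`FC(F)(F)/[CH:5]=[CH:8]/[CH:1]=[CH2:4].[CH2:7]=[CH2:9]`

Two bonds have to be made: C4-C7 forms and C5-C9 forms, joining the two ends of the diene `[CH2:4]=[CH:1]/[CH:8]=[CH:5]/C(F)(F)F` to the two carbons of `[CH2:7]=[CH2:9]`. Within the diene, C4-C1 drops to a single bond and C8-C5 drops to a single bond, while C1-C8 rises to a double bond. In the other partner, C7-C9 drops to a single bond. The product `FC(F)(F)[C@H:5]1[CH:8]=[CH:1][CH2:4][CH2:7][CH2:9]1` is a six-membered carbocycle that carries the trifluoromethyl group on C5. At the saddle point the reacting atoms form a ring of six atoms. How high does this one saddle point lie, and how does the answer depend on the kind of energy that is quoted and on the place from which the count begins?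

A convention comes before any value: unless something else is named, an energy here is an electronic energy at ωB97M-V/def2-TZVP on geometries from B3LYP-D3(BJ)/def2-SVP in the gas phase, and a barrier is counted from the separated molecules. Under that convention the calculation gives a barrier in electronic energy above the separated molecules at ωB97M-V/def2-TZVP//B3LYP-D3(BJ)/def2-SVP in the gas phase that comes to 20.8 kcal/mol. The next kind of energy includes the vibrations at absolute zero, and the same saddle point then shows a barrier in electronic energy with zero-point energy above the separated molecules at ωB97M-V/def2-TZVP//B3LYP-D3(BJ)/def2-SVP in the gas phase that comes to 23.1 kcal/mol. With thermal terms included, the computed value is a barrier in enthalpy above the separated molecules at ωB97M-V/def2-TZVP//B3LYP-D3(BJ)/def2-SVP in the gas phase that comes to 21.8 kcal/mol. The free energy of activation is the difference in Gibbs energy between the transition state and the chosen starting point, and it is the quantity that enters the rate constant in transition-state theory. For this cycloaddition it appears as a barrier in free energy (harmonic, 1 atm) above the separated molecules at ωB97M-V/def2-TZVP//B3LYP-D3(BJ)/def2-SVP in the gas phase that comes to 34.6 kcal/mol. How the soft vibrations are handled is a further choice, and the alternative treatment leads to a barrier in free energy (low modes after Grimme, 1 atm) above the separated molecules at ωB97M-V/def2-TZVP//B3LYP-D3(BJ)/def2-SVP in the gas phase that comes to 34.8 kcal/mol. The standard state is a choice as well, and with the other one the optimised structures yield a barrier in free energy (low modes after Grimme, 1 M) above the separated molecules at ωB97M-V/def2-TZVP//B3LYP-D3(BJ)/def2-SVP in the gas phase that comes to 33.0 kcal/mol.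

From where is the barrier counted? The two partners can meet in a complex ahead of the saddle point, and this complex is a second possible zero. Counted from it, the climb is a barrier in electronic energy above the complex of the two partners at ωB97M-V/def2-TZVP//B3LYP-D3(BJ)/def2-SVP in the gas phase that comes to 20.4 kcal/mol. With this zero, the free energy comes out as a barrier in free energy (low modes after Grimme, 1 atm) above the complex of the two partners at ωB97M-V/def2-TZVP//B3LYP-D3(BJ)/def2-SVP in the gas phase that comes to 24.9 kcal/mol. How far apart do the two zeros lie at the level of the geometries? There, the barrier in electronic energy at B3LYP-D3(BJ)/def2-SVP in the gas phase counted from the complex of the two partners and that counted from the separated molecules lie 0.9 kcal/mol apart, which counts as about the same. The depth of the complex is no sharp number here: in a double-zeta basis close partners borrow each other's basis functions, and that lowers both the complex and the transition state by a few kcal/mol against the separated molecules.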